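`C#[C:2]/[N+:1]([O-:3])=[CH:9]\C`

Which bonds change when the ethynyl group of this nitrone ends up on its oxygen, and what barrier does that step have?

O3-C2 has to be made and N1-C2 has to be broken, in this reaction: `C#[C:2]/[N+:1]([O-:3])=[CH:9]\C>>C#[C:2][O:3]/[N:1]=[CH:9]/C`. The class of this step gathers steps that start from one molecule, drawn from a public data set and recomputed at one level, in each of which, as here, a carbon-oxygen bond forms and a carbon-nitrogen bond breaks. Membership goes by the changing bonds and by which of them share an atom, not by what else the molecule bears; the largest member has 10 non-hydrogen atoms.

Start with the reactant, a nitrone with an ethynyl group on its nitrogen. N1 has three neighbours: C2, O3 and C9. It carries a formal positive charge and a double bond to C9, and O3, bound to N1 alone, carries a formal negative charge. C2 is the inner carbon of the ethynyl group, joined by a triple bond to a terminal carbon that bears one hydrogen. C9 bears one hydrogen and a methyl group. O3 and C2 are both bonded to N1, so the new bond joins two neighbours of the same atom. At the saddle point, three of the four labelled atoms form a ring, and the fourth lies outside it. The product is an oxime ether whose oxygen carries the ethynyl group: O3 now bridges C2 and N1, N1 has two neighbours, O3 and C9, and the formal charges are gone.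

Both barriers count from the minimum at the reactant end of the path, at B3LYP-D3(BJ)/def2-SVP in the gas phase, with geometries and harmonic frequencies of that level; in this class one molecule passes through the saddle point. To the electronic barrier is added the change in zero-point energy, the energy that a molecule's vibrations keep even at absolute zero. -2.4 kcal/mol: that is the correction of this step, whose barrier is 49.3 kcal/mol in electronic energy and 46.9 kcal/mol with zero-point energy. -2.1 kcal/mol is the median correction over 137 of the class's steps, and -2.7 kcal/mol to -0.9 kcal/mol holds four in five of them; the step told here lies inside that range. An estimate for a further step of the class: its electronic barrier with 2.1 kcal/mol taken off, give or take 1.2 kcal/mol; at least four counted steps in five bear that out. On this step the rule predicts 47.2 kcal/mol, the calculation finds 46.9 kcal/mol, 0.3 kcal/mol away, inside the margin.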